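Where on its path does the saddle point of the step `C[C:3]1=[C:4](Br)[C@@H:1]2[CH:11]=[CH:8][C@H:7]1[C:9](=O)[O:10]2>>O=[C:9]=[O:10].C[c:3]1[cH:7][cH:8][cH:11][cH:1][c:4]1Br` lie, and where does that place the step among others of its class?

The two carbons at which the bicycle opens, C1 and C7, each carry one hydrogen. C1 is bonded to O10, to C11 and to C4, and C4 bears the bromine atom. C7 is bonded to C9, to C8 and to C3, and C3 bears the methyl group. The bromine atom therefore stands next to C1 and the methyl group next to C7, on neighbouring carbons joined by a drawn double bond, C3-C4. C9 is the carbonyl carbon of the ester group: it carries its carbonyl oxygen and is bonded to O10. C8 and C11 carry one hydrogen each, and another drawn double bond joins them.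

The step drawn here, read from left to right, is a retro-Diels-Alder loss of carbon dioxide from the bicyclic adduct of a 2-pyrone and an alkyne.

The reactant has C1 and C7 as its bridgeheads, and three bridges of two atoms each link them: C4 and C3, C11 and C8, O10 and C9. The six carbons C1, C4, C3, C7, C8 and C11 form a ring, and the ester group makes up the third bridge. Two bonds break in this step, C7-C9 and C1-O10. The bridge of O10 and C9 leaves as one unit with its carbonyl oxygen, and this unit is the carbon dioxide on the right of the arrow. O10-C9 rises to a double bond, so the carbon of that product has two double bonds to oxygen. The six ring carbons stay bonded to one another and become a benzene ring. In it, C7-C8, C7-C3, C11-C1 and C1-C4 gain double-bond character, and C8-C11 and C3-C4, drawn double in the reactant, become bonds of the benzene ring. The methyl group stays on C3 and the bromine atom on C4, so the two remain on neighbouring ring carbons. C1, C7, C8 and C11 keep their hydrogens. No hydrogen moves, and no new pair of atoms becomes bonded.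

At B3LYP-D3(BJ)/def2-SVP in the gas phase: electronic energies, counted from the minimum at the reactant end of the path; a bond's progress is the share made of its change in Wiberg bond order between the path's two ends.

The barrier comes to 15.3 kcal/mol, the reaction energy to -52.1 kcal/mol.

At the saddle point C7-C9 measures 1.74 Å (bond order 0.66) and C1-O10 measures 1.93 Å (bond order 0.44).

The 372 steps of its class, computed alike, have a median of 39% for how far the two breaking bonds have come at the saddle point, and eight of ten lie between 36% and 41%; here it is 39% on the mean: this step lies inside that span.

Up to a reaction energy of -53.4 kcal/mol, their median, these steps make up the more downhill half, with saddle points at a median of 39%; the other half at 39%: within a point of each other: in this class the two halves do not part; this step is of the less downhill half.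

Its class beside two others computed alike, in the order of their median reaction energies; each gives that median and the median of how far the bonds have come at the saddle points: this step's own class, 372 steps: -53.4 kcal/mol, 39%; 507 steps of the kind a 1,3-dipolar cycloaddition of an azide to an alkene: -20.3 kcal/mol, 35%; 494 steps of the kind a retro-hetero-Diels-Alder loss of carbon dioxide from a 3,6-dihydro-2-pyranone to a diene: -0.4 kcal/mol, 53%.

In 0 of every 100 steps of this step's class the bond that stands in C7-C9's place is further along at the saddle point than the one in C1-O10's, in 83 the other way round; in 17 the two are level or no call can be made; in this step C1-O10 is the further along.

In this step's class the bonds have come within 3 points of the class's median in eight of ten or more of the steps: so much to allow for on a next step of the class.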